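Bonds to make and break in `O=[C:4]([CH:6]=[N+:8]=[N-:3])[CH2:9]Cc1ccc(F)cc1>>[N:3]#[N:8].O=[C:4]=[CH:6][CH2:9]Cc1ccc(F)cc1`: C9-C6 forms, and C9-C4 and C6-N8 break. C4-C6 rises to a double bond, and N8-N3, drawn double on the left, stands as a triple bond on the right. So C9 has moved from C4 over to C6, N8 and N3 leave as a free molecule, and C4 keeps its oxygen.

The step drawn here, read from left to right, is a Wolff rearrangement.

Reading the left side again: C4 is the carbonyl carbon, with C9 on one flank and C6 on the other. C6 carries one hydrogen and the N8-N3 unit, with a formal plus on N8 and a formal minus on N3. The fluorophenyl end of the chain stands nowhere in the list of changing bonds.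

The saddle point and the minima on both sides were optimised at B3LYP-D3(BJ)/def2-SVP, and every other level here is a single point on those geometries. Open questions for later me: how high is the barrier for this shift of C9 with the loss of N8 and N3? What energy change belongs to the whole step? How far apart do those numbers sit from level to level?

Convention for these notes: what follows is electronic energy at B3LYP-D3(BJ)/def2-SVP in the gas phase wherever nothing else is named, with each barrier counted from the reactant at its lowest located minimum.

Getting C9 across to C6 costs a barrier in electronic energy above the reactant at its lowest located minimum at B3LYP-D3(BJ)/def2-SVP in the gas phase that comes to 43.3 kcal/mol. For the whole step the calculation has a reaction energy in electronic energy between the separate, relaxed molecules of the two sides at B3LYP-D3(BJ)/def2-SVP in the gas phase that comes to -20.7 kcal/mol.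

Four more entries now, one after another.

The saddle point opens this run with a barrier in electronic energy above the reactant at its lowest located minimum at B3LYP/6-31G(d)//B3LYP-D3(BJ)/def2-SVP in the gas phase that comes to 41.0 kcal/mol. The two sides of the step then stand at a reaction energy in electronic energy between the separate, relaxed molecules of the two sides at B3LYP/6-31G(d)//B3LYP-D3(BJ)/def2-SVP in the gas phase that comes to -24.4 kcal/mol. Noting the shift for this entry: in electronic energy in the gas phase, the change from B3LYP-D3(BJ)/def2-SVP to B3LYP/6-31G(d)//B3LYP-D3(BJ)/def2-SVP lowers the barrier, counted from the reactant at its lowest located minimum, by 2.4 kcal/mol.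

Second entry, same saddle point: it has a barrier in electronic energy above the reactant at its lowest located minimum at PBE0-D3(BJ)/def2-SVP//B3LYP-D3(BJ)/def2-SVP in the gas phase that comes to 48.3 kcal/mol. The whole step comes out with a reaction energy in electronic energy between the separate, relaxed molecules of the two sides at PBE0-D3(BJ)/def2-SVP//B3LYP-D3(BJ)/def2-SVP in the gas phase that comes to -17.5 kcal/mol. Here too the shift goes in the notes: in electronic energy in the gas phase, the change from B3LYP-D3(BJ)/def2-SVP to PBE0-D3(BJ)/def2-SVP//B3LYP-D3(BJ)/def2-SVP raises the barrier, counted from the reactant at its lowest located minimum, by 5.0 kcal/mol.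

Third entry: the crossing of C9 costs a barrier in electronic energy above the reactant at its lowest located minimum at M06-2X/def2-TZVP//B3LYP-D3(BJ)/def2-SVP in the gas phase that comes to 36.9 kcal/mol. The whole step has a reaction energy in electronic energy between the separate, relaxed molecules of the two sides at M06-2X/def2-TZVP//B3LYP-D3(BJ)/def2-SVP in the gas phase that comes to -30.5 kcal/mol. The shift for this one: in electronic energy in the gas phase, the change from B3LYP-D3(BJ)/def2-SVP to M06-2X/def2-TZVP//B3LYP-D3(BJ)/def2-SVP lowers the barrier, counted from the reactant at its lowest located minimum, by 6.5 kcal/mol.

Last entry: the saddle point carries a barrier in electronic energy above the reactant at its lowest located minimum at ωB97X-D/6-311+G(d,p)//B3LYP-D3(BJ)/def2-SVP in the gas phase that comes to 37.1 kcal/mol. The two sides stand at a reaction energy in electronic energy between the separate, relaxed molecules of the two sides at ωB97X-D/6-311+G(d,p)//B3LYP-D3(BJ)/def2-SVP in the gas phase that comes to -28.7 kcal/mol. And to close the run, in electronic energy in the gas phase, the change from B3LYP-D3(BJ)/def2-SVP to ωB97X-D/6-311+G(d,p)//B3LYP-D3(BJ)/def2-SVP lowers the barrier, counted from the reactant at its lowest located minimum, by 6.2 kcal/mol.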